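Start with the groups on the reacting atoms, as drawn: `[H]/N=[C:1](O)\[N+:3](N)=[C-:5]\C>>[H]/N=[C:1](O)\[C:5](C)=[N:3]\N`. The bonds that change in this step: a carbon-carbon bond forms and a carbon-nitrogen bond breaks; the members of its class, steps that start from one molecule, drawn from a public data set and recomputed here, share this pattern. The class takes in which changing bonds share an atom and leaves out all else in a structure; in size the members go up to 10 non-hydrogen atoms.

The reactant is an open chain. C1 carries a hydroxyl group and a double bond to a nitrogen that bears one hydrogen, and its third bond runs to N3. N3 carries an amino group and a formal positive charge, and a double bond joins it to C5. C5 carries a methyl group and a formal negative charge, so the molecule is neutral overall, with the two opposite charges on neighbouring atoms. C1 is attached to the nitrogen end of that nitrogen-carbon double bond, and the step carries it across to the carbon end: C1-N3 breaks and C1-C5 forms. C1 is the atom the two changing bonds share. The product is an isomer of the reactant, and its new bond, C1-C5, joins the carbon bearing the hydroxyl group to the carbon bearing the methyl group. C5 now bears C1, the methyl group and the double bond to N3; N3 now bears the amino group and that double bond, and both atoms stand formally neutral.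

Electronic energies in the gas phase, barriers from the minimum at the reactant end of the path; both levels on geometries from B3LYP-D3(BJ)/def2-SVP. Between B3LYP-D3(BJ)/def2-SVP and ωB97M-V/def2-TZVP this step's barrier moves by +0.3 kcal/mol: from 30.0 kcal/mol to 30.3 kcal/mol. Over 155 steps of the class, computed alike, that change has a median of +0.3 kcal/mol; its middle eight tenths run from -5.1 kcal/mol to +6.3 kcal/mol: this step lies inside that span. A small median move, +0.3 kcal/mol: the allowance is what to mind; for a next step of this class computed alike, add the class's median to its barrier at B3LYP-D3(BJ)/def2-SVP and allow 6.0 kcal/mol either way for the barrier at ωB97M-V/def2-TZVP: of the steps counted, eight of ten or more bear that out. This step's own barriers, 30.0 kcal/mol at B3LYP-D3(BJ)/def2-SVP and 30.3 kcal/mol at ωB97M-V/def2-TZVP, differ by 0.3 kcal/mol; once the median is added the distance is 0.0 kcal/mol (the sum: 30.3 kcal/mol): within the allowance. This step belongs to the 155 steps counted.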